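For `Cl[C:3][CH2:1]C1CC1>>Cl/[CH:3]=[CH:1]/C1CC1`, how high is the climb that carries H1 from C1 over to C3?

As drawn, from left to right, this step is a 1,2-shift of hydrogen in a singlet carbene.

Reading the drawing: on the left, C3 holds the chlorine and C1, and carries no hydrogen. C1 holds H1, a second hydrogen and a cyclopropyl ring. The ring is drawn the same on both sides of the arrow. Drawn changes at the reacting atoms: H1-C3 forms, H1-C1 breaks, and C1-C3 rises to a double bond.

So what do the two bonds to H1 look like at the saddle point? The optimised structure has lengths of 1.34 Å for H1-C3 and 1.29 Å for H1-C1 at the transition state. For comparison, the two ends of the path have H1-C1 measuring 1.12 Å at the reactant end of the path and H1-C3 measuring 1.09 Å at the product end of the path.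

How far has each bond come by then? Convention to keep in mind: the charges are IAO charges and the bond orders are of Wiberg's kind, in the IAO basis, at B3LYP-D3(BJ)/def2-SVP. The transition state has H1-C3 with a bond order of 0.43 at the transition state and H1-C1 with a bond order of 0.47, with C1-C3 with a bond order of 1.42 alongside. H1-C3 has made 43% of its change in bond order, and H1-C1 has made 45% of its change in bond order.

Where between the two ends does this structure lie? The saddle point is central. And does the path break into separate stages? Along the path the bonds change in one stage.

Which carbon takes up electrons on the way to the saddle point? The carbon receiving the hydrogen has C3 with a charge of -0.15 e at the reactant end of the path, next to C3 with a charge of -0.29 e at the transition state. The carbon giving it up has C1 with a charge of -0.26 e at the reactant end of the path, next to C1 with a charge of -0.11 e at the transition state.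

Now the energies, with their convention: here the level is PBE0-D3(BJ)/def2-TZVP//B3LYP-D3(BJ)/def2-SVP in the gas phase, energies are told in free energy (low modes after Grimme, 1 atm) and a barrier is measured from the reactant at its lowest located minimum, save where something else is named. For the climb itself, the calculation gives a barrier that comes to 4.7 kcal/mol above the reactant at its lowest located minimum, in free energy (low modes after Grimme, 1 atm) at PBE0-D3(BJ)/def2-TZVP//B3LYP-D3(BJ)/def2-SVP in the gas phase. The step ends with a -59.0 kcal/mol reaction energy between the reactant and the product, each at its lowest located minimum, in free energy (low modes after Grimme, 1 atm) at PBE0-D3(BJ)/def2-TZVP//B3LYP-D3(BJ)/def2-SVP in the gas phase.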